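Two nitrogens flank one carbon in this drawing, one carrying an acetyl group and the other a hydroxyl group: `C[C:3](=O)[NH:4]/[C:9](O)=[N:2]/O>>[H]/[N:4]=[C:9](\O)[N:2](O)[C:3](C)=O`. A carbon-nitrogen bond forms, a carbon-nitrogen bond breaks, a carbon-nitrogen single bond becomes a double bond and a carbon-nitrogen double bond becomes a single bond: this step and the other members of its class, steps that start from one molecule, taken from a public data set and computed anew, share this pattern of bonds. Of a structure only the changing bonds, and which of them have an atom in common, decide on membership; 9 non-hydrogen atoms is the largest member's size.

The reactant is one open chain with C9 at its centre, and C9 carries a hydroxyl group of its own. On one side, a double bond joins C9 to N2, which bears the second hydroxyl group and no hydrogen. On the other side, a single bond joins C9 to N4. N4 bears one hydrogen and the acetyl group, attached through C3, the carbonyl carbon, which also carries the methyl group and the carbonyl oxygen. The step shifts this acetyl group from one nitrogen to the other within the same molecule. C3-N2 forms and N4-C3 breaks. C9-N2 drops to a single bond, and N4-C9 rises to a double bond. At the saddle point, the reacting atoms C3, N2, C9 and N4 form a ring of four atoms. In the product, N2 bears the acetyl group beside its hydroxyl group, and N4 holds just its hydrogen and the double bond to C9.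

In this class one molecule passes through the saddle point; level, geometries and harmonic frequencies: B3LYP-D3(BJ)/def2-SVP; an ideal gas, 298.15 K, 1 atm; barriers count from the minimum at the reactant end of the path. A Gibbs free energy of activation adds to the electronic barrier the changes in zero-point energy, thermal enthalpy and, times minus the temperature, entropy. For this step the calculation gives 42.1 kcal/mol in electronic energy and 42.6 kcal/mol in free energy: its correction is +0.5 kcal/mol. In the 76 steps counted for this class the median correction is -1.8 kcal/mol, four in five from -3.2 kcal/mol to -0.7 kcal/mol; this step's correction lies over that range. With only the electronic barrier of a further step in hand: take off 1.8 kcal/mol, keep 1.4 kcal/mol as margin; at least four of five counted steps lay inside. On this step the rule predicts 40.3 kcal/mol, the calculation finds 42.6 kcal/mol, 2.3 kcal/mol away, outside the margin.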